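`[CH:1]#[N+:2][NH-:5].CC[C:9](C(=O)OC)=[CH2:4]`

The bonds change within a ring of five atoms, C1, N2, N5, C4 and C9, and in the transition state the ester carbonyl group is s-cis to the reacting double bond beside it. Three of these atoms come from `[CH:1]#[N+:2][NH-:5]`, a chain in which C1 carries one hydrogen, N2 a formal positive charge and N5 a formal negative charge and one hydrogen. The other two come from `CC[C:9](C(=O)OC)=[CH2:4]`, where C4 is a methylene end and C9 bears both the ethyl group and the methyl ester group. The product is `CC[C@@:9]1(C(=O)OC)[CH:1]=[N:2][NH:5][CH2:4]1`. As drawn, two bonds form: C1-C9 forms between the carbon end of the three-atom chain and the substituted alkene carbon, and N5-C4 forms between the nitrogen end and the methylene carbon. Within the chain, C1-N2 drops to a double bond. Within the alkene, C9-C4 drops to a single bond. C9 ends up as a ring carbon with four different neighbours, attached to C1, C4, the ethyl group and the ester group.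

Three questions are open. Where on the path does the transition state lie? How high is it? Do the bond changes run in a single sweep, or does the path pause between them?

Following the path requires conventions for its quantities: the bond orders are of Wiberg's kind, in the IAO basis and the charges are IAO charges. For the energies, unless something else is named, an energy here is an electronic energy at B3LYP-D3(BJ)/def2-SVP in the gas phase, and a barrier is counted from the complex of the two partners.

The place of the saddle point comes next: the transition state comes at 37% of the stretch of the path in which the bonds change, and judged by how far the bond changes have come, the transition state is early. The climb to it comes out as a 10.5 kcal/mol barrier in electronic energy above the complex of the two partners at B3LYP-D3(BJ)/def2-SVP in the gas phase. A single-point energy on the same geometry yields an 11.4 kcal/mol barrier in electronic energy above the complex of the two partners at ωB97M-V/def2-TZVP//B3LYP-D3(BJ)/def2-SVP in the gas phase.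

Beyond the saddle point, the quantities to look at are the two contacts that close the ring, their lengths and their bond orders, alongside the energy. In the calculation, at 50% of the stretch of the path in which the bonds change the electronic energy at B3LYP-D3(BJ)/def2-SVP in the gas phase is 8.0 kcal/mol above the complex of the two partners, with C1-C9 at 2.22 Å (bond order 0.38), N5-C4 at 2.12 Å (0.47). How each new bond progresses is marked by the place of its own midpoint. C1-C9 reaches half of its change at 57% of the stretch of the path in which the bonds change. N5-C4 reaches half of its change at 52% of that stretch. On the question of a pause, along the path the bonds change in one stage.

What remains is the product end of the stretch, where the five-membered ring of the drawn product is the structure to hold the distances against. What do the two new bonds and the energy look like there? On the computed path, at 98% of the stretch of the path in which the bonds change the electronic energy at B3LYP-D3(BJ)/def2-SVP in the gas phase is 41.0 kcal/mol below the complex of the two partners, with C1-C9 at 1.66 Å (bond order 0.89), N5-C4 at 1.58 Å (0.94).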